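`COc1cccc(O[C@]23CCC[C@H](C2)C[C:3](=[O:2])C3)c1.[RuH:5]<-1<-2<-3<-4<-5<-6([O]CC[NH:1]6C)<-[cH]6[cH]1[c]2([cH]3[cH]4[c]65C)C(C)C`

The organic partner is a bicyclic ketone: two six-membered rings share both bridgehead carbons and a methylene bridge, the carbonyl C3-O2 lies in one ring, and a methoxyphenoxy group is bound through its ether oxygen to a bridgehead carbon, one methylene away from C3. The step takes this ketone to its secondary alcohol: `COc1cccc(O[C@]23CCC[C@H](C2)C[C:3](=[O:2])C3)c1.[RuH:5]<-1<-2<-3<-4<-5<-6([O]CC[NH:1]6C)<-[cH]6[cH]1[c]2([cH]3[cH]4[c]65C)C(C)C>>COc1cccc(O[C@]23CCC[C@H](C2)C[C@@H:3]([OH:2])C3)c1.[Ru:5]1<-2<-3<-4<-5<-6([O]CC[N:1]1C)<-[c]1(C)[cH]6[cH]2[c]3(C(C)C)[cH]4[cH]51`. What happens here is the reduction of a carbonyl group by a ruthenium hydride and the amine bound beside it. In the starting complex Ru5 carries cymene and an amino alkoxide. H5 sits on Ru5 and H1 on N1, which also bears a methyl group, and the alkoxide oxygen and N1 form a five-membered ring with Ru5 through an ethylene link. Energies and structures were taken from OrbMol v2, a neural network potential. As drawn, C3-H5 and O2-H1 form while Ru5-H5 and N1-H1 break. Both hydrogens leave from atoms bonded to each other, Ru5 and N1, and both arrive on the one carbonyl. In the product drawing C3 holds a hydroxyl group, and N1 keeps its methyl group and its link to Ru5. The methoxyphenoxy group and the remaining ring carbons stay untouched.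

Do the two molecules stay together at the ends of the step? Does one hydrogen go ahead of the other? How far has each hydrogen travelled at the saddle point?

At the start and at the end the two drawn molecules form a single complex. Bond lengths at the start and the end are left out, as too few were checked. The path runs through to the alcohol, and it is less sure that no ion pair, with the hydride alone moved, lies on the way behind a saddle point of its own. The hydride still bridges metal and carbon at the saddle point, nearer to carbon, while the proton is on the move. At the transition state C3-H5 is 1.20 Å, and Ru5-H5 is 1.86 Å in the transition structure. O2-H1 stands at 1.32 Å in the transition structure, and at the transition state N1-H1 is 1.19 Å. O2-C3 is 1.34 Å at the transition state, and Ru5-N1 is 2.10 Å at the saddle point. The angle Ru5-H5-C3 is 153° at the transition state, and at the transition state the angle N1-H1-O2 comes to 170°.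

OrbMol v2 imitates ωB97M-V/def2-TZVPD; a small network trained at that level on similar steps corrected the electronic energies. The electronic energies hold no zero-point energy, while a hydrogen moves in this step. Barriers are counted from the first minimum, as gas-phase electronic energy. The forward step carries an activation barrier of 17.3 kcal/mol. The barrier is counted from a single conformer and arrangement of the partners, and a lower one is not ruled out. The end lies 2.5 kcal/mol above the start.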